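`CCOC(=O)[CH2:2]/[CH:9]=[CH:5]\[CH:3]=[CH2:7]`

Look at H2-C2 and H2-C7 in `CCOC(=O)[CH2:2]/[CH:9]=[CH:5]\[CH:3]=[CH2:7]>>CCOC(=O)/[CH:2]=[CH:9]\[CH:5]=[CH:3]/[CH3:7]`: which of these two bonds has to be broken, and which has to be made? As drawn, from left to right, this step is a [1,5]-sigmatropic hydrogen shift.

The two sides as drawn give you the answer. On the left, H2 is bonded to C2 and C7 has no bond to it; on the right, the former H2 is bonded to C7 and C2 has no bond to it. So H2-C2 breaks and H2-C7 forms.

What kind of molecule are you looking at? The reactant is an ethyl ester, and its acid chain holds six carbons: the carbonyl carbon, then C2, C9, C5, C3 and C7. C2 is a methylene carbon that bears H2, one other hydrogen, the ester group and C9. C9 and C5 share a double bond, drawn cis, with C2 on C9 and C3 on C5 on the same side. C3 and C7 share the other double bond, and C7 is the methylene end of the chain. The reactant is therefore a diene, joined through the single bond C5-C3? Read that bond again: C5 and C3 are linked by a single bond as drawn, and C2 hangs on the diene at C9. The ethyl group and the carbonyl group take no part in the bond changes.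

What becomes of the chain between C2 and C7? C2-C9 rises to a double bond, and C9-C5 drops to a single bond. C5-C3 rises to a double bond, and C3-C7 drops to a single bond.

What is new in the product? The carbonyl carbon now stands directly on a diene, with both double bonds drawn cis; C2 bears the ester group and one hydrogen, and C7 is a methyl end that holds the former H2.

In this class one molecule passes through the saddle point; level, geometries and harmonic frequencies: B3LYP-D3(BJ)/def2-SVP; an ideal gas, 298.15 K, 1 atm; barriers count from the reactant at its lowest located minimum. Added here are the changes in zero-point energy and thermal enthalpy and the entropy term, which is minus the temperature times the change in entropy. The barrier goes from 32.4 kcal/mol in electronic energy to 31.1 kcal/mol in free energy: by -1.3 kcal/mol. In the 610 reactions counted for this class the median correction is -1.9 kcal/mol, four in five from -2.9 kcal/mol to -1.1 kcal/mol; here it lies inside that range. For a further reaction of the class: its electronic barrier less 1.9 kcal/mol, margin 1.0 kcal/mol: enough in at least four of five counted reactions. What the median correction gives here, 30.5 kcal/mol, misses the computed 31.1 kcal/mol by 0.6 kcal/mol: inside the margin.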